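`Br/[CH:7]=[CH:6]/[CH:9]=[CH2:8].CC/[CH:4]=[CH:5]/C=O>>CC[C@@H:4]1[C@@H:7](Br)[CH:6]=[CH:9][CH2:8][C@H:5]1C=O`

`Br/[CH:7]=[CH:6]/[CH:9]=[CH2:8].CO/[CH:4]=[CH:5]/C=O>>CO[C@H:4]1[C@H:7](Br)[CH:6]=[CH:9][CH2:8][C@@H:5]1C=O`

Read from left to right, both reactions drawn here are of one class: each is a Diels-Alder reaction.

One swap separates the two drawings: the ethyl group on C4 in the ethyl member is a methoxy group in the methoxy member. Note to self: C4 is a reacting atom, so the swapped group stands directly on an atom that picks up a new bond. In the ethyl member a methylene carbon is attached to C4; in the methoxy member it is the oxygen of the group.

The diene is the same bromobutadiene in both: a four-carbon chain running C7, C6, C9, C8, with double bonds at C6-C7 and C8-C9, bromine on C7, and C8 as a methylene end. The other partner is an unsaturated aldehyde in both, with its double bond at C4-C5 and the formyl group on C5.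

Two bonds form, C8-C5 and C7-C4, and none is drawn as breaking. C6-C7 drops to a single bond, C8-C9 drops to a single bond, C5-C4 drops to a single bond, and C9-C6 rises to a double bond.

Each product is a cyclohexene, a six-membered carbon ring running C4, C5, C8, C9, C6, C7. Bromine is on C7, formyl is on C5, and C4, between them, carries the ethyl or methoxy group.

Each structure is optimised at B3LYP-D3(BJ)/def2-SVP, and the harmonic frequencies are computed on it at the same level; both members' barriers are counted from the separated molecules; the barriers are given at B3LYP-D3(BJ)/def2-SVP, in the gas phase, all of them; a gap is called only where it is larger than 1.0 kcal/mol; 298.15 K and 1 atm, ideal gas, are the conditions of the free energies; two freely moving molecules have become one body at the saddle point, which trades translation and rotation for vibration, and the free energy counts this trade where the electronic energy does not.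

For the ethyl member the barrier in electronic energy is 12.6 kcal/mol, for the methoxy member it is 19.0 kcal/mol; the gap is 6.4 kcal/mol, and the lower barrier is the ethyl member's.

In free energy, the ethyl member has a barrier of 28.2 kcal/mol and the methoxy member one of 34.0 kcal/mol, a gap of 5.8 kcal/mol with the ethyl member as the lower.

From electronic energy to free energy the ethyl member's barrier moves by +15.6 kcal/mol and the methoxy member's by +15.0 kcal/mol; taken as the methoxy member's barrier less the ethyl member's, the gap is +6.4 kcal/mol in electronic energy and +5.8 kcal/mol in free energy, a move of 0.6 kcal/mol.

With 3,914 pairs of 4,151 reactions of this class counted, by size, the median move is 15.0 kcal/mol for a barrier and 0.3 kcal/mol for a gap, and eight gaps of ten move by 0.7 kcal/mol or less; of the 2,277 pairs whose gap is called in electronic energy, the order in free energy is the same in 2,023, the reverse in 1 and too close to call in 253; this pair is among those counted.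

Where a further pair of the class comes in, the gap in free energy is estimated as the gap in electronic energy, plus or minus 0.7 kcal/mol in eight cases of ten; the barriers themselves move at least twice as far: 15.0 kcal/mol in the median against 0.3 kcal/mol; these numbers are on the change of the kind of energy alone, not on how true the harmonic treatment is.

Worked on this pair: a move of 0.6 kcal/mol, within the allowance of 0.7 kcal/mol; the pair's order holds: the ethyl member has the lower barrier in electronic energy and in free energy.

How often such an estimate holds was counted on some computed cases of the class; for further cases it may hold less often.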